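`C1CC1[C:1](=[CH2:8])[CH2:7][N:5]=[N+:9]=[N-:2]`

Start with what hangs on the reacting atoms. C1 is bonded to C7 and C8 and carries a cyclopropyl group. That group is a ring of three carbons. C8 is a bare methylene end, joined to C1 by a double bond. C7 is a methylene group joined to C1 by a single bond, and it holds the azide through N5. The azide is a chain of three nitrogens, N5, N9 and N2, with the formal plus charge on the middle atom N9 and the formal minus charge on the end atom N2. The whole chain runs C8, C1, C7, N5, N9, N2, and C8 and N2 stand at its two ends. As drawn, the step is `C1CC1[C:1](=[CH2:8])[CH2:7][N:5]=[N+:9]=[N-:2]>>C1CC1[C:1]([CH2:8][N:2]=[N+:9]=[N-:5])=[CH2:7]`.

The step drawn here, read from left to right, is a [3,3]-sigmatropic shift of an allylic azide (Winstein rearrangement). The molecules on the two sides of this step are the same, though atoms have changed places: the step is degenerate.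

Read across the arrow, N2-C8 forms and N5-C7 breaks. C7-C1 rises to a double bond and C1-C8 drops to a single bond. On the right, C8 holds the azide through N2, C7 is the methylene end, and the formal minus charge sits on N5. The cyclopropyl group stays on C1 on both sides. What is open is plain enough: where does the transition state lie, how high is the barrier, and how far have the two bonds moved there?

For the numbers ahead, unless the sentence names something else, read every energy as electronic energy at B3LYP-D3(BJ)/def2-SVP in the gas phase and every barrier as measured from the minimum at the reactant end of the path. For the bonds, by bond order is meant the Wiberg bond order in the IAO basis, by charge the IAO charge. As for the energy profile, the path runs in one stage.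

Where along the path does the transition state lie? The transition state is reached at 51% of the stretch of the path in which the bonds change. The atoms to watch are N2, C8, N5 and C7: 51% of the way along the stretch of the path in which the bonds change, the electronic energy at B3LYP-D3(BJ)/def2-SVP in the gas phase lies 25.3 kcal/mol above the minimum at the reactant end of the path; N2-C8 measures 2.08 Å (bond order 0.39), N5-C7 measures 2.06 Å (0.40).

How high is the barrier for taking the azide from C7 over to C8? The climb comes out as a 25.3 kcal/mol barrier at B3LYP-D3(BJ)/def2-SVP in the gas phase, in electronic energy, above the minimum at the reactant end of the path, beside a 27.3 kcal/mol barrier at ωB97M-V/def2-TZVP//B3LYP-D3(BJ)/def2-SVP in the gas phase, in electronic energy, above the minimum at the reactant end of the path.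

How far have N2-C8 and N5-C7 come at the transition state? The two forming and breaking bonds have made 50% of their change in bond order at the transition state, on average: by that measure (under 40% early, over 60% late) it is central; where it lies on the way, in per cent of the stretch, is another measure.

Then back to N2-C8 and N5-C7: 97% of the way along the stretch of the path in which the bonds change, the electronic energy at B3LYP-D3(BJ)/def2-SVP in the gas phase lies 9.1 kcal/mol above the minimum at the reactant end of the path; N2-C8 measures 1.54 Å (bond order 0.88), N5-C7 measures 2.61 Å (0.05).

The path goes on beyond the point at 97% of that stretch: the energy there is still 9.2 kcal/mol above the minimum at the product end of the path. Across the whole step the calculation finds a -0.1 kcal/mol reaction energy at B3LYP-D3(BJ)/def2-SVP in the gas phase, in electronic energy, between the minima at the two ends of the path.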